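The ring of reacting atoms at the saddle point of `CO/[CH:9]=[CH:8]\[CH:5]=[CH2:4].FC(F)C[CH:1]=[O:3]>>CO[C@@H:9]1[CH:8]=[CH:5][CH2:4][O:3][C@H:1]1CC(F)F` has six members, C9, C8, C5, C4, O3 and C1, and the transition state is endo. As drawn, from left to right, this step is a hetero-Diels-Alder reaction of a diene with a heterodienophile.

The drawn structures give the bond changes. C9 carries the methoxy group and C4 is the methylene end of the diene, while C1 is the carbonyl carbon that bears the difluoroethyl chain and O3 is its oxygen. C9-C1 forms and joins the two molecules at one end. C4-O3 forms and closes the ring at the other. C8-C5 rises to a double bond. C9-C8 drops to a single bond, C5-C4 drops to a single bond, and C1-O3 drops to a single bond. The product has a ring of six atoms, with the methoxy group on C9 and the difluoroethyl chain on C1.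

The saddle point and the minima on both sides were optimised at B3LYP-D3(BJ)/def2-SVP in the gas phase, and every other level here is a single point on those structures. What does each of those levels do to the barrier of this step? How high is the barrier at each of them? The level is B3LYP-D3(BJ)/def2-SVP in the gas phase, the energies are given in electronic energy and a barrier is counted from the separated molecules, unless something else is named.

The dispersion term comes first. At B3LYP-D3(BJ)/def2-SVP, in electronic energy, the D3(BJ) dispersion term lowers the barrier, counted from the separated molecules, by 9.6 kcal/mol. The next level keeps the same functional, also with no dispersion term, and changes the basis set. With B3LYP-D3(BJ)/def2-SVP as the reference, B3LYP/6-31G(d)//B3LYP-D3(BJ)/def2-SVP gives a barrier, counted from the separated molecules, that is 8.5 kcal/mol higher, in electronic energy in the gas phase. A second functional on that basis set comes next. With B3LYP-D3(BJ)/def2-SVP as the reference, M06-2X/6-31G(d)//B3LYP-D3(BJ)/def2-SVP moves the barrier, counted from the separated molecules, by no more than 0.7 kcal/mol, in electronic energy in the gas phase: the two values count as about the same. The last level differs in functional and in basis set. With B3LYP-D3(BJ)/def2-SVP as the reference, ωB97M-V/def2-TZVP//B3LYP-D3(BJ)/def2-SVP gives a barrier, counted from the separated molecules, that is 6.5 kcal/mol higher, in electronic energy in the gas phase.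

Now the barriers themselves, in the same order of levels. The level of the structures gives a 22.3 kcal/mol barrier in electronic energy above the separated molecules at B3LYP-D3(BJ)/def2-SVP in the gas phase. The first single point yields a 31.9 kcal/mol barrier in electronic energy above the separated molecules at B3LYP/def2-SVP//B3LYP-D3(BJ)/def2-SVP in the gas phase. The step then carries a 30.8 kcal/mol barrier in electronic energy above the separated molecules at B3LYP/6-31G(d)//B3LYP-D3(BJ)/def2-SVP in the gas phase. The second functional brings a 23.0 kcal/mol barrier in electronic energy above the separated molecules at M06-2X/6-31G(d)//B3LYP-D3(BJ)/def2-SVP in the gas phase. The last single point arrives at a 28.8 kcal/mol barrier in electronic energy above the separated molecules at ωB97M-V/def2-TZVP//B3LYP-D3(BJ)/def2-SVP in the gas phase.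

The other end of the step sets the product `CO[C@@H]1C=CCO[C@H]1CC(F)F` against the separate reactants `C=C/C=C\OC` and `O=CCC(F)F`. The level of the structures gives a reaction energy that comes to -24.8 kcal/mol in electronic energy between the separate, relaxed molecules of the two sides at B3LYP-D3(BJ)/def2-SVP in the gas phase. The first single point yields a reaction energy that comes to -17.9 kcal/mol in electronic energy between the separate, relaxed molecules of the two sides at B3LYP/def2-SVP//B3LYP-D3(BJ)/def2-SVP in the gas phase. Next stands a reaction energy that comes to -18.6 kcal/mol in electronic energy between the separate, relaxed molecules of the two sides at B3LYP/6-31G(d)//B3LYP-D3(BJ)/def2-SVP in the gas phase. The second functional brings a reaction energy that comes to -32.4 kcal/mol in electronic energy between the separate, relaxed molecules of the two sides at M06-2X/6-31G(d)//B3LYP-D3(BJ)/def2-SVP in the gas phase. The last level closes with a reaction energy that comes to -26.8 kcal/mol in electronic energy between the separate, relaxed molecules of the two sides at ωB97M-V/def2-TZVP//B3LYP-D3(BJ)/def2-SVP in the gas phase.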